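Student: Which bonds change when this amine borane meets this imine, and what should I allow for on the barrier of a next step of the same class?

Tutor: Start from the drawing: `[BH3-:8][NH3+:1].C[C:5](C)=[N:6]c1cccnc1>>[BH2:8][NH2:1].C[CH:5](C)[NH:6]c1cccnc1`. In `[BH3-:8][NH3+:1]`, B8 and N1 are joined to each other. B8 bears three hydrogens, one of them H8, and a formal negative charge; N1 bears three hydrogens, one of them H1, and a formal positive charge. In `C[C:5](C)=[N:6]c1cccnc1`, C5 carries two methyl groups and a double bond to N6. N6 bears no hydrogen; its other substituent is a pyridine ring, attached through a ring carbon that is separated from the ring nitrogen by one further carbon.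

As drawn, from left to right, this step is a transfer of two hydrogens from an amine borane to an imine.

B8-H8 breaks and H8-C5 forms, carrying H8 from boron to carbon. H1-N1 breaks and H1-N6 forms, carrying H1 from one nitrogen to the other. C5-N6 drops to a single bond. In `[BH2:8][NH2:1]`, B8 and N1 each bear two hydrogens and no formal charge. In `C[CH:5](C)[NH:6]c1cccnc1`, C5 now bears the former H8 and N6 bears the former H1.

Electronic energies in the gas phase, barriers from the separated molecules; both levels on geometries from B3LYP-D3(BJ)/def2-SVP.

+4.7 kcal/mol: by so much this step's barrier moves from B3LYP-D3(BJ)/def2-SVP, 5.6 kcal/mol, to B3LYP-D3(BJ)/def2-TZVP, 10.3 kcal/mol.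

Over 73 steps of the class, computed alike, that change has a median of +4.5 kcal/mol; its middle eight tenths run from +4.1 kcal/mol to +6.0 kcal/mol: this step lies inside that span.

For a next step of this class computed alike, add the class's median to its barrier at B3LYP-D3(BJ)/def2-SVP and allow 1.5 kcal/mol either way for the barrier at B3LYP-D3(BJ)/def2-TZVP: it held in eight of ten or more of these steps.

Left as it stands, this step's 5.6 kcal/mol at B3LYP-D3(BJ)/def2-SVP lies 4.7 kcal/mol from its barrier at B3LYP-D3(BJ)/def2-TZVP; with the median added the sum reads 10.1 kcal/mol and misses by 0.2 kcal/mol: within the allowance.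

The 73 steps counted include this step.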